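The drawn structures come first: `FC(F)[C:5]#[N+:1][S-:9].CO/[CH:3]=[CH:6]/C=O>>CO[C@H:3]1[C:5](C(F)F)=[N:1][S:9][C@@H:6]1C=O`. A difluoromethyl group sits on C5, the carbon end of the unit C5, N1, S9, in which N1 carries the positive formal charge and S9 the negative one. In the other molecule C3 and C6 share the double bond, with a methoxy group on C3 and a formyl group on C6. As drawn, from left to right, this step is a 1,3-dipolar cycloaddition of a nitrile sulfide to an alkene. Two bonds form, C5-C3 and S9-C6, in the same step. The triple bond C5-N1 drops to a double bond and C3-C6 drops to a single bond. The product is a ring of five atoms. C3 still bears the methoxy group there and C6 the formyl group. In the transition state on this path, the formyl group is s-cis to the reacting C3-C6 double bond.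

How high should the climb be? The forecaster reasoned that the dipole was high in energy and weakly bound, with a small frontier-orbital gap. The methoxy and formyl groups should narrow that gap further and hold the barrier down, though the lost conjugation of the alkene should work against this. The step itself should run downhill. The forecaster argued that the unstable dipole and its weak nitrogen-sulfur linkage would give way to two new sigma bonds, a carbon-nitrogen double bond and a comfortable ring. It reasoned that the lost pi energy of the alkene would be more than repaid.

A barrier can be quoted in several ways, so the convention comes next. The level is ωB97M-V/def2-TZVP//B3LYP-D3(BJ)/def2-SVP in the gas phase and the energies are given in electronic energy, unless something else is named; a barrier is counted from the separated molecules. On that footing the calculation finds a barrier of 9.5 kcal/mol in electronic energy above the separated molecules at ωB97M-V/def2-TZVP//B3LYP-D3(BJ)/def2-SVP in the gas phase. On the height of the saddle point, the blind forecast of 11.0 kcal/mol for the barrier in electronic energy above the separated molecules at ωB97M-V/def2-TZVP//B3LYP-D3(BJ)/def2-SVP in the gas phase was 1.5 kcal/mol too high, which counts as a hit.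

Other levels can be applied to the same structures. Keeping the structures of the saddle point and of the minima on both sides as B3LYP-D3(BJ)/def2-SVP gave them, the barrier in electronic energy above the separated molecules in the gas phase is 3.9 kcal/mol at B3LYP-D3(BJ)/def2-SVP, 8.4 kcal/mol at B3LYP-D3(BJ)/def2-TZVP, 7.2 kcal/mol at PBE0-D3(BJ)/def2-TZVP, 12.3 kcal/mol at ωB97X-D/def2-TZVP and 9.5 kcal/mol at ωB97M-V/def2-TZVP. Three of these can also be set against the level that supplied the geometries. Set against B3LYP-D3(BJ)/def2-SVP, B3LYP-D3(BJ)/def2-TZVP//B3LYP-D3(BJ)/def2-SVP raises the barrier, counted from the separated molecules, by 4.4 kcal/mol, both in electronic energy in the gas phase. In the same comparison, set against B3LYP-D3(BJ)/def2-SVP, PBE0-D3(BJ)/def2-TZVP//B3LYP-D3(BJ)/def2-SVP raises the barrier, counted from the separated molecules, by 3.2 kcal/mol, both in electronic energy in the gas phase. The third comparison is the last of the set: set against B3LYP-D3(BJ)/def2-SVP, ωB97X-D/def2-TZVP//B3LYP-D3(BJ)/def2-SVP raises the barrier, counted from the separated molecules, by 8.3 kcal/mol, both in electronic energy in the gas phase.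

The step leads to the ring `CO[C@H]1C(C(F)F)=NS[C@@H]1C=O`. The path ends with a reaction energy in electronic energy between the minima at the two ends of the path at B3LYP-D3(BJ)/def2-SVP in the gas phase that comes to -29.6 kcal/mol. The same path carries a reaction energy in electronic energy between the minima at the two ends of the path at ωB97M-V/def2-TZVP//B3LYP-D3(BJ)/def2-SVP in the gas phase that comes to -41.5 kcal/mol. The step also has a reaction energy in electronic energy between the separate, relaxed molecules of the two sides at ωB97M-V/def2-TZVP//B3LYP-D3(BJ)/def2-SVP in the gas phase that comes to -48.1 kcal/mol. The blind forecast of -45.0 kcal/mol for the reaction energy in electronic energy between the separate, relaxed molecules of the two sides at ωB97M-V/def2-TZVP//B3LYP-D3(BJ)/def2-SVP in the gas phase was 3.1 kcal/mol too high.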